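Question: what happens between `NC(=O)C(O)C1CC1=O` and `NC(=O)C(=O)C/C=C\O`, how high is the barrier, and how did a forecast made from the structures alone compare with the calculation?

The forecaster could see the two drawn structures, the list of bonds that change, and the level and medium asked for. It could see no energy, no geometry and no bond order. The labelled reaction is `N[C:2](=O)[CH:3](O)[CH:9]1C[C:4]1=O>>N[C:2](=O)[C:4](=O)C/[CH:9]=[CH:3]\O`. In the reactant the amide carbon C2 is bonded to C3, which bears the hydroxyl group. C3 is bonded to C9, a member of a three-membered ring whose carbonyl carbon is C4. Between the two drawn structures C2-C3 breaks, C4-C9 breaks and C2-C4 forms, while C3-C9 rises to a double bond. The reacting atoms C2, C3, C9 and C4 form a ring of four atoms at the transition state, and the product is one molecule, an open chain.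

The forecaster pictured the step as a shift of the amide carbon from C3 to C4 joined to the opening of the small ring. The forecaster reasoned that the hydroxyl group on C3 would help the cleavage of C2-C3, and that the carbonyl group on C4 would make that carbon a ready acceptor. It thought that opening the three-membered ring should ease the step. The forecaster argued that a four-centre shift in the gas phase with nothing to take the hydroxyl proton should all the same cost a good deal of energy. The forecaster assumed a clear release of energy, so it expected a transition state that would be central. At that point C2 was expected to stand between its old and its new partner, and C4-C9 was expected to be stretched noticeably but not cleaved.

Now the geometry at the saddle point. The calculation gives lengths of 2.25 Å for C2-C3 and 1.54 Å for C4-C9 and 2.06 Å for C2-C4 at the transition state. On the two breaking bonds: C2-C3 at the transition state, 2.25 Å, is longer than C4-C9, 1.54 Å.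

The next question is how far each bond has changed. For this, charges are IAO charges and bond orders are Wiberg bond orders in the IAO basis, at B3LYP-D3(BJ)/def2-SVP on the data set's geometries. The calculation gives a bond order of 0.29 for C2-C3 at the transition state, a bond order of 0.77 for C4-C9 and a bond order of 0.35 for C2-C4. For the fourth bond of the set it gives a bond order of 1.09 for C3-C9. In shares of the change: C2-C3 has made 68% of its change in bond order, and C2-C4 has made 38% of its change in bond order. For the ring bond, C4-C9 has made 20% of its change in bond order. Set against the bond to the amide carbon, at the transition state, C4-C9 is less advanced than C2-C3. Set against the new bond, C2-C4 is further along than C4-C9 at the transition state. For the whole set, on average the three forming and breaking bonds stand at 42% of their change in bond order at the transition state. The charges at the four reacting atoms are a charge of 0.30 e on C2, a charge of 0.32 e on C4 and a charge of -0.24 e on C9. The carbinol carbon carries a charge of 0.15 e on C3.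

Then the energies, with one convention: what follows is electronic energy at B3LYP-D3/TZVP in the gas phase wherever nothing else is named, with each barrier counted from the reactant as the data set optimised it on its own. Bond orders and charges are ours, at B3LYP-D3(BJ)/def2-SVP on the geometries of the RGD1 data set; the energies are that set's own, at B3LYP-D3/TZVP; the set assigned the saddle point to this reaction with a trained classifier, and it reports no path followed from it at a DFT level. The data set lists this step in the opposite direction: the side told here as the reactant is the one that it lists as the product, and the barrier told here is counted from the data set's own energies of the saddle point and of that side. The calculation gives a barrier in electronic energy at B3LYP-D3/TZVP in the gas phase (above the reactant as the data set optimised it on its own) that comes to 56.3 kcal/mol. Between the two sides it gives a -23.3 kcal/mol reaction energy in electronic energy at B3LYP-D3/TZVP in the gas phase (between the molecules of the two sides, each as the data set optimised it on its own). For the way back it gives a reverse barrier of 79.6 kcal/mol in electronic energy at B3LYP-D3/TZVP in the gas phase (above the product as the data set optimised it on its own).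

The verdicts come item by item. On the barrier: the blind forecast of 34.0 kcal/mol for the barrier in electronic energy at B3LYP-D3/TZVP in the gas phase (above the reactant as the data set optimised it on its own) was 22.3 kcal/mol too low. On the position of the saddle point: the blind forecast that the transition state would be central holds: the saddle point is central. On the ring bond: the blind forecast of 1.85 Å for C4-C9 at the transition state was 0.31 Å too long. On the new bond: the forecast of 2.15 Å for C2-C4 was 0.09 Å too long, which counts as a hit.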